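What do the reacting atoms carry, and what stands beside them? The drawn reaction is `COC(=O)[c:8]1c(=O)o[cH:6][cH:3][cH:2]1.c1csc([CH:9]=[CH2:1])n1>>COC(=O)[C@:8]12C(=O)O[C@H:6]([CH:3]=[CH:2]1)[C@@H:9](c1nccs1)[CH2:1]2`. As drawn, from left to right, this step is a Diels-Alder reaction of a 2-pyrone with an alkene.

What does the pyrone bring? The pyrone `COC(=O)[c:8]1[cH:2][cH:3][cH:6]oc1=O` is a six-membered ring that holds one oxygen and a lactone carbonyl group, with a methyl ester group as its one substituent. C8 carries that ester group and has no hydrogen. Its neighbours in the ring are the lactone carbonyl carbon and C2. C6 lies at the other end of the reacting stretch: it carries one hydrogen and is bonded to the ring oxygen. C2 and C3 lie between C8 and C6, and each of them carries one hydrogen.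

What does the alkene bring? The alkene `[CH2:1]=[CH:9]c1nccs1` is a vinyl group on a thiazole, a five-membered ring with one sulfur and one nitrogen. C1 is the methylene end and carries two hydrogens. C9 carries one hydrogen and the thiazole ring, attached through the ring carbon that stands between the sulfur and the nitrogen.

Which bonds are new? Two bonds form. C8-C1 joins the ester-bearing carbon of the pyrone to the methylene end of the alkene. C6-C9 joins the oxygen-bearing carbon of the pyrone to the thiazole-bearing carbon of the alkene.

What happens to the bonds that already stand between the reacting atoms? In the pyrone as drawn, C8-C2 and C3-C6 are double bonds, and C2-C3 is a single bond between them. C8-C2 drops to a single bond, C3-C6 drops to a single bond, and C2-C3 rises to a double bond. In the alkene, C1-C9 drops to a single bond.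

What does the product look like? Every atom of both molecules stays in `COC(=O)[C@@:8]12[CH:2]=[CH:3][C@@H:6](OC1=O)[C@@H:9](c1nccs1)[CH2:1]2`. C8 now has four carbon neighbours: the ester carbon, the lactone carbonyl carbon, C2 and C1. C6 has the ring oxygen, C3, C9 and its hydrogen. C8 and C6 are joined in three ways: through the lactone carbonyl carbon and the oxygen, through C2 and C3, and through C1 and C9. The methyl ester group stays on C8 and the thiazole ring stays on C9. The drawn product has defined stereocentres at C8, C6 and C9.

Energies are electronic, at B3LYP-D3(BJ)/def2-SVP in the gas phase, counted from the complex of the two partners; how far a bond has come means the share made of its change in Wiberg bond order between the path's two ends. This step's barrier is 24.2 kcal/mol and its reaction energy -13.0 kcal/mol. The saddle point has C8-C1 at 2.15 Å (bond order 0.43) and C6-C9 at 2.19 Å (bond order 0.37). The 181 steps of its class, computed alike, have a median of 40% for how far the two forming bonds have come at the saddle point, and eight of ten lie between 37% and 43%; here it is 42% on the mean: this step lies at the upper edge of that span, within a point of its end. These steps split at their median reaction energy, -14.4 kcal/mol: the more downhill half has its saddle points at a median of 40%, the other half at 41%: within a point of each other: in this class the two halves do not part; this step is of the less downhill half. Three classes, computed alike and ordered by their median reaction energies, each with that median and, behind it, the median of how far the bonds have come at its saddle points: 158 steps of the kind a 1,3-dipolar cycloaddition of a nitrile oxide to an alkyne: -76.0 kcal/mol, 18%; this step's own class, 181 steps: -14.4 kcal/mol, 40%; 133 steps of the kind an uncatalysed transfer of two hydrogens from an alcohol to a carbonyl group: +6.0 kcal/mol, 51%. On a next step of this step's class allow for 3 points to either side of the class's median: eight of ten or more of its steps lie within that. With the geometries unchanged, a better level, ωB97M-V/def2-TZVP, gives this step a reaction energy of -22.0 kcal/mol. At ωB97M-V/def2-TZVP the median reaction energy for this step's class would be about -21 kcal/mol in place of -14.4 kcal/mol.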